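Two aldehydes stand side by side in `C[CH:3]=[O:6].C[CH2:5][CH:7]=O>>C[CH:3]([O:6][CH:7]=O)[CH2:5]C`: one bears a methyl group on its carbonyl carbon, the other an ethyl group. Sorted by what happens to the bonds, this step stands with steps that start from two molecules, from a public data set, recomputed alike, in which likewise a carbon-carbon bond forms, a carbon-oxygen bond forms, a carbon-carbon bond breaks and a carbon-oxygen double bond becomes a single bond. Membership goes by the changing bonds and by which of them share an atom, not by what else the molecules bear; the largest member has 10 non-hydrogen atoms.

One molecule is acetaldehyde, `C[CH:3]=[O:6]`, whose carbonyl carbon C3 carries a methyl group and a hydrogen and is double-bonded to O6. Its partner is propanal, `C[CH2:5][CH:7]=O`. There the carbonyl carbon C7 carries a hydrogen and a doubly bonded oxygen, and the neighbouring methylene carbon C5 carries a methyl group and two hydrogens. In this step C5-C7 breaks, the bond that links the methylene carbon to the carbonyl carbon of propanal. C5-C3 forms, a new carbon-carbon bond from that methylene carbon to the carbonyl carbon of acetaldehyde. C7-O6 forms as well, joining the carbonyl carbon of propanal to the oxygen of acetaldehyde, and C3-O6 drops to a single bond. At the saddle point the reacting atoms C5, C3, O6 and C7 form a ring of four atoms. The product, `C[CH2:5][CH:3](C)[O:6][CH:7]=O`, is sec-butyl formate: C3 now bears an ethyl group through C5 and a single bond to O6, and O6 bears the formyl carbon C7.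

The geometries come from B3LYP-D3(BJ)/def2-SVP; the barriers, electronic energies in the gas phase, count from the separated molecules. The barrier of this step: 64.7 kcal/mol at M06-2X/def2-TZVP; 65.9 kcal/mol at ωB97M-V/def2-TZVP; the move, +1.2 kcal/mol. Among the 73 steps of its class computed alike the median move is +0.9 kcal/mol; between -0.5 kcal/mol and +1.5 kcal/mol lie eight of ten: this step lies inside that span. The allowance, 1.4 kcal/mol, is larger than the class's median move, +0.9 kcal/mol: on a next step of this class computed alike expect the barrier at ωB97M-V/def2-TZVP within 1.4 kcal/mol of the barrier at M06-2X/def2-TZVP with the median added, as in eight of ten or more of these steps; on a single step the median may bring the sum nearer or take it further off. If nothing is added, this step's barrier at M06-2X/def2-TZVP is 1.2 kcal/mol off the one at ωB97M-V/def2-TZVP; the sum with the median, 65.6 kcal/mol, is 0.3 kcal/mol off, within the allowance. This step is itself among the 73 steps counted.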